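`O=C[c:1]1[cH:2][cH:5]o[cH:9]1.C1CC1[CH:4]=[O:3]`

Two bonds have to be made here. C9-C4 forms between a ring carbon next to the furan oxygen and the aldehyde carbon of the other molecule, and C5-O3 forms between the ring carbon on the other side of that oxygen and the aldehyde oxygen. Nothing is broken outright. The drawn structures show the rest: C9-C1 drops to a single bond, C2-C5 drops to a single bond, C4-O3 drops to a single bond, and C1-C2 rises to a double bond.

The four-carbon partner is the furan `O=C[c:1]1[cH:2][cH:5]o[cH:9]1`, which carries a formyl group on C1. The two-atom partner is the carbonyl group of `[O:3]=[CH:4]C1CC1`, with a cyclopropyl ring on C4. The product `O=C[C:1]1=[CH:2][C@@H:5]2O[C@H:9]1[C@@H:4](C1CC1)[O:3]2` is a bicycle in which the old furan oxygen bridges C5 and C9, while O3 and C4 make up the second bridge. C5 ends up bonded to two oxygens. The formyl group stays on C1, now part of the one remaining carbon-carbon double bond.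

At the saddle point the reacting atoms C9, C1, C2, C5, O3 and C4 form a ring of six atoms, and the approach is exo. The saddle point and the minima on both sides were optimised at B3LYP-D3(BJ)/def2-SVP; every other level is a single point on those geometries.

What does a chemist want to know before trusting a barrier like this? How high is the climb from the two free molecules? Does the product lie above or below them? And how far does the number depend on the level that is named with it?

One convention comes before the energies: what follows is electronic energy at B3LYP-D3(BJ)/def2-SVP in the gas phase wherever nothing else is named, with each barrier counted from the separated molecules. With the geometry's own level, the calculation finds a barrier in electronic energy above the separated molecules at B3LYP-D3(BJ)/def2-SVP in the gas phase that comes to 27.6 kcal/mol. Across the step it gives a reaction energy in electronic energy between the separate, relaxed molecules of the two sides at B3LYP-D3(BJ)/def2-SVP in the gas phase that comes to 8.3 kcal/mol.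

Next comes the same functional with the dispersion term left off. The computed result is a barrier in electronic energy above the separated molecules at B3LYP/def2-SVP//B3LYP-D3(BJ)/def2-SVP in the gas phase that comes to 34.1 kcal/mol. As for the term itself, at B3LYP-D3(BJ)/def2-SVP, in electronic energy, the D3(BJ) dispersion term lowers the barrier, counted from the separated molecules, by 6.5 kcal/mol. For the whole step there is a reaction energy in electronic energy between the separate, relaxed molecules of the two sides at B3LYP/def2-SVP//B3LYP-D3(BJ)/def2-SVP in the gas phase that comes to 14.9 kcal/mol.

The third level on these geometries has a barrier in electronic energy above the separated molecules at ωB97X-D/def2-TZVP//B3LYP-D3(BJ)/def2-SVP in the gas phase that comes to 31.5 kcal/mol. The product side comes out with a reaction energy in electronic energy between the separate, relaxed molecules of the two sides at ωB97X-D/def2-TZVP//B3LYP-D3(BJ)/def2-SVP in the gas phase that comes to 7.9 kcal/mol. Set against the geometry's own level, going from B3LYP-D3(BJ)/def2-SVP to ωB97X-D/def2-TZVP//B3LYP-D3(BJ)/def2-SVP, in electronic energy in the gas phase, raises the barrier, counted from the separated molecules, by 3.9 kcal/mol.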